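`C/[C:9](N)=[C:1](/N)[NH:6][N:5]=[O:2]`

Look at the bonds before anything else. C9-O2 forms, and that is the only bond made as drawn. Nothing is cut. What else has to shift? C1-C9 drops to a single bond, and N5-O2 drops to a single bond as well, while N5-N6 rises to a double bond. Follow the chain of the starting molecule `C/[C:9](N)=[C:1](/N)[NH:6][N:5]=[O:2]` with your finger: C9 is joined to C1, C1 to N6, N6 to N5, and N5 to the terminal oxygen O2. Join O2 back to C9 and you have closed a ring of five atoms, `C[C@:9]1(N)[O:2][N:5]=[NH+:6][C-:1]1N`. Read the formal charges of that ring off the drawing too: a positive one on N6, a negative one on C1. The starting chain carries none. C9 keeps its methyl group and its amino group and now holds an oxygen beside them; C1 keeps its amino group.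

So you have one step, one new bond, and a product drawn with separated charges. How high is the saddle point between the two minima? What does the ring closure cost from end to end? And how does each answer depend on the level that is asked? You need a convention before any energy can be quoted, and here it is: barriers are counted from the minimum at the reactant end of the path; unless something else is named they are given in electronic energy, in the gas phase, at B3LYP-D3(BJ)/def2-SVP.

Start with the level that found the geometries. For the ring closure it yields a barrier of 30.4 kcal/mol in electronic energy above the minimum at the reactant end of the path at B3LYP-D3(BJ)/def2-SVP in the gas phase. Ask the next level about the same saddle point and minima, and you get a barrier of 35.0 kcal/mol in electronic energy above the minimum at the reactant end of the path at M06-2X/def2-TZVP//B3LYP-D3(BJ)/def2-SVP in the gas phase. The third level returns a barrier of 33.2 kcal/mol in electronic energy above the minimum at the reactant end of the path at ωB97M-V/def2-TZVP//B3LYP-D3(BJ)/def2-SVP in the gas phase.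

Now the two ends of the path. What separates chain and ring? Where the geometries were found, the calculation finds a reaction energy of 20.1 kcal/mol in electronic energy between the minima at the two ends of the path at B3LYP-D3(BJ)/def2-SVP in the gas phase. The second level has a reaction energy of 19.9 kcal/mol in electronic energy between the minima at the two ends of the path at M06-2X/def2-TZVP//B3LYP-D3(BJ)/def2-SVP in the gas phase. From the third comes a reaction energy of 19.1 kcal/mol in electronic energy between the minima at the two ends of the path at ωB97M-V/def2-TZVP//B3LYP-D3(BJ)/def2-SVP in the gas phase.

Last, set each of the other levels against the geometry's own, in the same order. In electronic energy in the gas phase, the change from B3LYP-D3(BJ)/def2-SVP to M06-2X/def2-TZVP//B3LYP-D3(BJ)/def2-SVP raises the barrier, counted from the minimum at the reactant end of the path, by 4.6 kcal/mol. In electronic energy in the gas phase, the change from B3LYP-D3(BJ)/def2-SVP to ωB97M-V/def2-TZVP//B3LYP-D3(BJ)/def2-SVP raises the barrier, counted from the minimum at the reactant end of the path, by 2.8 kcal/mol.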